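In the reactant `C[C:3](=[C:5]=O)/[N:9]=[C:6](\C)N` the reacting atoms form a short chain. C5 is the central carbon of a ketene unit, doubly bonded to C3 on one side and to oxygen on the other. C3 carries a methyl group and is singly bonded to N9. N9 is doubly bonded to C6, and C6 bears both a methyl group and an amino group. The product `C[C:3]1=[N:9][C:6](C)(N)[C:5]1=O` is a ring of four atoms, made up of C3, N9, C6 and C5, with the carbonyl oxygen still on C5 and with the methyl and amino groups still on C6.

Four bonds change as drawn. C6-C5 forms and closes the ring. C3-C5 drops to a single bond. C3-N9 rises to a double bond. C6-N9 drops to a single bond. At the transition state the reacting atoms themselves make up the ring of four.

From the structures alone, the forecaster reasoned that in-plane electron pairs on the carbonyl oxygen and on N9 would let the electrons flow through orthogonal orbitals, and it reasoned that such a closure should escape the twisting of an ordinary conrotatory closure. The forecaster argued that the amino group on C6 would feed electron density into the double bond to N9, and it thought that this would help the double bond move over toward C3. The forecaster held that the small ring would be costly, so the closure was expected to be about thermoneutral. The transition state should therefore look like the product, with the new bond already largely made. The forecaster pictured bond formation and electron shift as happening jointly, and it expected a single continuous event. The barrier guess was reached by weighing the expected orbital advantage and amino donation against the expected cost of the ring.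

Two conventions are needed to follow the path. For energies, barriers are counted from the minimum at the reactant end of the path; unless something else is named they are given in electronic energy, in the gas phase, at B3LYP-D3(BJ)/def2-SVP. For the bonds, charges are IAO charges and bond orders are Wiberg bond orders in the IAO basis.

The quantity to watch is the separation between the two ends of the chain. At the reactant end of the bond-changing stretch, 4% into the stretch of the path in which the bonds change, the electronic energy at B3LYP-D3(BJ)/def2-SVP in the gas phase stands at 21.8 kcal/mol above the minimum at the reactant end of the path; C6-C5 is 2.43 Å long (bond order 0.10). Where does the top of the profile lie? According to the calculation, the transition state comes at 31% of the stretch of the path in which the bonds change. On this point, the blind forecast that the transition state would be late does not hold: judged by how far the bond changes have come, the transition state is early.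

The height of that top is given by the calculation as a barrier of 30.6 kcal/mol in electronic energy above the minimum at the reactant end of the path at B3LYP-D3(BJ)/def2-SVP in the gas phase. A single-point evaluation on the same geometries gives a barrier of 31.7 kcal/mol in electronic energy above the minimum at the reactant end of the path at ωB97M-V/def2-TZVP//B3LYP-D3(BJ)/def2-SVP in the gas phase. As to the height, the blind forecast of 22.0 kcal/mol for the barrier in electronic energy above the minimum at the reactant end of the path at B3LYP-D3(BJ)/def2-SVP in the gas phase came out 8.6 kcal/mol too low.

What remains is the ring bond near the product end. According to the calculation, 98% into the stretch of the path in which the bonds change, the electronic energy at B3LYP-D3(BJ)/def2-SVP in the gas phase stands at 10.6 kcal/mol above the minimum at the reactant end of the path; C6-C5 is 1.64 Å long (bond order 0.83). On the form of the profile, the blind forecast that the path would run in one stage holds: the path runs in one stage.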